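`CCC[CH2:7][CH2:6][O:8][C:9](C)=[O:5]`

In the ester as drawn, C7 bears a propyl chain and the hydrogen H7 and is bonded to C6, a methylene carbon that carries the ester oxygen O8. O8 is bonded to C9, which bears a methyl group and the carbonyl oxygen O5. The reaction as drawn is `CCC[CH2:7][CH2:6][O:8][C:9](C)=[O:5]>>CCC[CH:7]=[CH2:6].C[C:9](=[O:8])[OH:5]`. The step drawn here, read from left to right, is an ester pyrolysis (syn elimination of an acid from a carboxylic or carbonic ester). In it H7-O5 forms, while H7-C7 and C6-O8 break. C7-C6 rises to a double bond, O8-C9 rises to a double bond and C9-O5 drops to a single bond; the products are the alkene `[CH2:6]=[CH:7]CCC` and the acid `C[C:9](=[O:8])[OH:5]`. At the transition state H7, C7, C6, O8, C9 and O5 form a ring of six atoms.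

From these structures the forecaster reasoned that O5 was a modest base and that the hydrogen on C7 was unactivated. It reasoned that the proton transfer should develop first, with C6-O8 cleaving only as positive character built at C6. The forecaster concluded that H7-C7 would change ahead of H7-O5. The forecaster judged the leaving group weak, and it expected no help from a polar solvent, so the barrier should stay high. The transition state should be central on the path, with H7 roughly midway between C7 and O5 and C6-O8 stretched but unbroken. The forecaster expected a single saddle point with staged motion. The proton shift should come in the first stage, and the carbon-oxygen scission should finish in the second, so the path would run in two stages.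

What follows is electronic energy at B3LYP-D3(BJ)/def2-SVP in the gas phase wherever nothing else is named, with each barrier counted from the minimum at the reactant end of the path. Bond orders are Wiberg bond orders in the IAO basis. Along the path, the atoms to look at are H7, C6 and O8: 4% into the stretch of the path in which the bonds change, the electronic energy at B3LYP-D3(BJ)/def2-SVP in the gas phase stands at 19.6 kcal/mol above the minimum at the reactant end of the path; H7-O5 is 1.84 Å long (bond order 0.04), H7-C7 is 1.09 Å long (0.89), C6-O8 is 1.58 Å long (0.85).

How high is the saddle point? The climb to the transition state comes out as a 50.4 kcal/mol barrier in electronic energy above the minimum at the reactant end of the path at ωB97M-V/def2-TZVP//B3LYP-D3(BJ)/def2-SVP in the gas phase. On the path itself the calculation finds a 46.5 kcal/mol barrier in electronic energy above the minimum at the reactant end of the path at B3LYP-D3(BJ)/def2-SVP in the gas phase. The blind forecast of 47.0 kcal/mol for the barrier in electronic energy above the minimum at the reactant end of the path at B3LYP-D3(BJ)/def2-SVP in the gas phase was 0.5 kcal/mol too high, which counts as a hit.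

Where does the transition state lie? The transition state comes at 57% of the stretch of the path in which the bonds change. The blind forecast that the transition state would be central holds: the three forming and breaking bonds have made 53% of their change in bond order at the transition state, on average: by that measure (under 40% early, over 60% late) it is central; where it lies on the way, in per cent of the stretch, is another measure.

Do the bonds change together or one after the other? H7-O5 reaches half of its change at 58% of the stretch of the path in which the bonds change; H7-C7 reaches half of its change at 56% of that stretch; C6-O8 reaches half of its change at 53% of that stretch. Concerning the sequence, the blind forecast that H7-C7 would change before H7-O5 along the path stays open: the calculation does not settle it. On the shape of the profile, the forecast that the path would run in two stages does not hold: the path runs in one stage.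

H7-O5, H7-C7 and C6-O8 are the bonds to look at on the far side of the saddle point: 96% into the stretch of the path in which the bonds change, the electronic energy at B3LYP-D3(BJ)/def2-SVP in the gas phase stands at 27.6 kcal/mol above the minimum at the reactant end of the path; H7-O5 is 0.99 Å long (bond order 0.75), H7-C7 is 1.82 Å long (0.07), C6-O8 is 2.25 Å long (0.06). At 96% of that stretch the path is not yet at its end: the energy there lies 17.7 kcal/mol above the minimum at the product end of the path. The calculation assigns the step a reaction energy of 9.9 kcal/mol in electronic energy between the minima at the two ends of the path at B3LYP-D3(BJ)/def2-SVP in the gas phase.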